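`Br[C:3]#[N+:9][O-:7].COC[C:6](C(=O)OC)=[CH2:8]>>COC[C@:6]1(C(=O)OC)[C:3](Br)=[N:9][O:7][CH2:8]1`

`[CH:3]#[N+:9][O-:7].COC[C:6](C(=O)OC)=[CH2:8]>>COC[C@:6]1(C(=O)OC)[CH:3]=[N:9][O:7][CH2:8]1`

The two reactions drawn here belong to one class: read from left to right, each is a 1,3-dipolar cycloaddition of a nitrile oxide to an alkene.

The alkene stays the same in the bromo member and the hydrogen member: `[CH2:8]=[C:6](COC)C(=O)OC`, with its double bond between C6 and C8. C6 carries a methyl ester group and a methoxymethyl group, and C8 is a bare methylene end. The nitrile oxide has the same three-atom chain in both members: C3, N9 and O7, with a formal positive charge on N9 and a formal negative charge on O7. Each end of that chain joins one end of the alkene.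

Two bonds form, the same two in both members: C3-C6 and O7-C8. No bond breaks as drawn. C6-C8 drops to a single bond, and C3-N9, drawn triple in the nitrile oxide, is drawn double in the product.

The one change is the group on C3: a bromine atom in the bromo member, a hydrogen atom in the hydrogen member. It sits directly on a reacting atom, one that gains a bond.

The products are `COC[C@@:6]1(C(=O)OC)[CH2:8][O:7][N:9]=[C:3]1Br` and `COC[C@:6]1(C(=O)OC)[CH:3]=[N:9][O:7][CH2:8]1`. Each has a five-membered ring of C3, N9, O7, C8 and C6, and the group on C3 stays in place. C6 is now a ring carbon that holds the ester and the methoxymethyl group.

The level B3LYP-D3(BJ)/def2-SVP and the gas phase apply to every barrier here; one set of geometries, from B3LYP-D3(BJ)/def2-SVP, serves both kinds of energy, and the harmonic frequencies come from there too; the zero of both barriers is the separated molecules; which barrier is the lower is said only for gaps over 1.0 kcal/mol; the free energies are for 298.15 K, each molecule taken as an ideal gas at 1 atm; at the saddle point the two molecules move as one: of two molecules' translation and rotation only one molecule's is left, and the free energy counts that loss where the electronic energy does not.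

In electronic energy the barrier is 4.0 kcal/mol for the bromo member and 10.4 kcal/mol for the hydrogen member, a gap of 6.4 kcal/mol with the bromo member as the lower.

The barriers in free energy are 17.0 kcal/mol for the bromo member and 23.4 kcal/mol for the hydrogen member; the gap is 6.4 kcal/mol, and the lower barrier is the bromo member's.

Going from electronic energy to free energy, the barrier of the bromo member moves by +13.0 kcal/mol, that of the hydrogen member by +13.0 kcal/mol; the gap, the hydrogen member's barrier less the bromo member's, stays at +6.4 kcal/mol: unchanged to the tenth.

Across 781 counted pairs of 884 reactions in this class, 13.0 kcal/mol is the median size of a barrier's move and 0.4 kcal/mol that of a gap's; eight of ten gaps move by 0.8 kcal/mol or less; of the 445 pairs whose gap is called in electronic energy, the order in free energy is the same in 367, the reverse in none and too close to call in 78; this pair is one of those counted.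

Turning to a further pair of the class, what the gap is in electronic energy serves as the estimate in free energy, and eight of ten stay within 0.8 kcal/mol of that; a barrier by itself moves by 13.0 kcal/mol in the median, at least twice as far as a gap (0.4 kcal/mol); these numbers leave aside how near the harmonic treatment comes to the truth.

Worked on this pair: a move of 0.0 kcal/mol, within the allowance of 0.8 kcal/mol; and the order stands: the lower barrier is the bromo member's in electronic energy and in free energy.

How often such an estimate holds was counted on some computed cases of the class; for further cases it may hold less often.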